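You asked: how high is the barrier of this ring closure, when one saddle point can be quoted as several numbers?

Start with what the drawing shows: `CO/[CH:8]=[CH:2]/CCC/[CH:6]=[C:9](\Cl)[CH:7]=[CH2:5]>>CO[C@@H:8]1[CH2:5][CH:7]=[C:9](Cl)[C@@H:6]2CCC[C@H:2]21`. A methoxy group sits on C8, and C2 is its partner in the alkene. A chlorine sits on C9, inside the chain C5, C7, C9, C6, which carries the double bonds C5-C7 and C9-C6. A three-carbon tether joins C2 to C6. The product as drawn has a five-membered ring fused to a six-membered ring. Two new bonds form, C5-C8 and C6-C2. In the same step C7-C9 rises to a double bond, while C5-C7, C9-C6 and C8-C2 each drop to a single bond.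

As drawn, from left to right, this step is an intramolecular Diels-Alder reaction.

From these structures the forecaster reasoned that an electron-rich alkene meeting a mildly electron-poor diene would ease the climb. It thought that the short tether would add cost on the way to a trans ring fusion. The forecaster reasoned that trading two pi bonds for two sigma bonds would release much energy. It expected the new rings and the lost conjugation of the methoxy group to temper that release.

Now for numbers. The setting, unless another is named: electronic energy, ωB97M-V/def2-TZVP//B3LYP-D3(BJ)/def2-SVP, the gas phase, with a barrier measured from the reactant at its lowest located minimum. The climb to the saddle point comes out as a 33.6 kcal/mol barrier at ωB97M-V/def2-TZVP//B3LYP-D3(BJ)/def2-SVP in the gas phase, in electronic energy, above the reactant at its lowest located minimum. The blind forecast of 27.0 kcal/mol for the barrier in electronic energy above the reactant at its lowest located minimum at ωB97M-V/def2-TZVP//B3LYP-D3(BJ)/def2-SVP in the gas phase came out 6.6 kcal/mol too low.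

Let us walk through the kinds of energy. First comes a 33.8 kcal/mol barrier at ωB97M-V/def2-TZVP//B3LYP-D3(BJ)/def2-SVP in the gas phase, in electronic energy with zero-point energy, above the reactant at its lowest located minimum. The enthalpy of activation is the difference in enthalpy between the saddle point and the reactant, which brings the zero-point energy and the thermal energy of motion into the electronic energy. The calculation gives a 32.7 kcal/mol barrier at ωB97M-V/def2-TZVP//B3LYP-D3(BJ)/def2-SVP in the gas phase, in enthalpy, above the reactant at its lowest located minimum. Free energy is the next stop, with a 36.6 kcal/mol barrier at ωB97M-V/def2-TZVP//B3LYP-D3(BJ)/def2-SVP in the gas phase, in free energy (harmonic, 1 atm), above the reactant at its lowest located minimum. Treating the low modes differently brings a 35.5 kcal/mol barrier at ωB97M-V/def2-TZVP//B3LYP-D3(BJ)/def2-SVP in the gas phase, in free energy (low modes after Grimme, 1 atm), above the reactant at its lowest located minimum. Changing the standard state brings a 36.6 kcal/mol barrier at ωB97M-V/def2-TZVP//B3LYP-D3(BJ)/def2-SVP in the gas phase, in free energy (harmonic, 1 M), above the reactant at its lowest located minimum and a 35.5 kcal/mol barrier at ωB97M-V/def2-TZVP//B3LYP-D3(BJ)/def2-SVP in the gas phase, in free energy (low modes after Grimme, 1 M), above the reactant at its lowest located minimum.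

Where does the count begin? The minimum at the reactant end of the path is a starting point of its own, and counting from it gives a 31.9 kcal/mol barrier at ωB97M-V/def2-TZVP//B3LYP-D3(BJ)/def2-SVP in the gas phase, in electronic energy, above the minimum at the reactant end of the path.

Finally, where does the step lead? The path ends with a -33.3 kcal/mol reaction energy at ωB97M-V/def2-TZVP//B3LYP-D3(BJ)/def2-SVP in the gas phase, in electronic energy, between the minima at the two ends of the path. The geometry method gives a -28.9 kcal/mol reaction energy at B3LYP-D3(BJ)/def2-SVP in the gas phase, in electronic energy, between the minima at the two ends of the path. The calculation also has a -33.6 kcal/mol reaction energy at ωB97M-V/def2-TZVP//B3LYP-D3(BJ)/def2-SVP in the gas phase, in electronic energy, between the reactant and the product, each at its lowest located minimum. The blind forecast of -33.0 kcal/mol for the reaction energy in electronic energy between the reactant and the product, each at its lowest located minimum at ωB97M-V/def2-TZVP//B3LYP-D3(BJ)/def2-SVP in the gas phase came out 0.6 kcal/mol too high, which counts as a hit.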